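Which bonds have to be made and which broken in `Clc1ccccc1-[n:3]1[n:9][cH:8][n:7][n:1]1>>Clc1ccccc1[N-:3][N+:9]#[CH:8].[N:7]#[N:1]`? Two bonds break, C8-N7 and N3-N1, and no pair of atoms that starts apart ends up joined. The step drawn here, read from left to right, is a loss of dinitrogen from a 2-substituted tetrazole to a nitrile imine.

What are you looking at in the reactant? It is a five-membered ring of four nitrogens and one carbon, running N3, N9, C8, N7, N1 and back to N3. C8 carries the ring's one hydrogen. N3 carries the aryl group, a benzene ring with a chlorine on the carbon next to the point of attachment. What do the two breaks cut out of the ring? You get two fragments. One is the pair N1 and N7, the dinitrogen molecule, with N1-N7 drawn as a triple bond. The other is an open chain, N3, N9, C8, with the aryl group on N3 and the hydrogen on C8, and in it C8-N9 is drawn as a triple bond. And the formal charges? The reactant is drawn with none, while the open chain has a minus on N3 and a plus on N9.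

The geometries are those optimised in the gas phase, and a solvent model enters by single-point energies on them; the zero of every barrier is the reactant at its lowest located minimum; the barriers told here are electronic energies, all at B3LYP-D3(BJ)/def2-SVP. This step's barrier is 37.2 kcal/mol in the gas phase and 38.9 kcal/mol in a conductor-like polarizable continuum model of toluene: a change of +1.7 kcal/mol. Taking the 274 counted steps of the class together, the same change of medium shifts the barrier by +1.7 kcal/mol in the median, and by +0.6 kcal/mol to +2.0 kcal/mol in eight of ten; this step belongs to those counted and lies within that span. As for a further step of this class, the class's rule gives that step's barrier in the conductor-like model of toluene as the one in the gas phase plus 1.7 kcal/mol, the margin being 1.1 kcal/mol, the farthest that the span runs from its median; the margin is as wide as the shift scatters in the class and says nothing of a model's accuracy; the margin of this class is larger than half of its median shift (1.1 kcal/mol against 1.7 kcal/mol): in eight of ten counted steps the barrier shifts the same way, by +0.6 kcal/mol at one end and +2.0 kcal/mol at the other. Put to this step, the rule gives 37.2 kcal/mol plus 1.7 kcal/mol, or 38.9 kcal/mol: to the tenth the barrier computed in the conductor-like model of toluene; the barrier in the gas phase, left as it is, lies 1.7 kcal/mol from the value computed in the conductor-like model of toluene.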